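The forecaster could see the drawn structures, the bonds that change, the level and the medium. It could see no number from the calculation.

The step is drawn as `FC(F)C[CH:1]=[O+:4][BH3-:3]>>FC(F)C[CH2:1][O:4][BH2:3]`. The step drawn here, read from left to right, is a hydride shift from boron to carbon in the Lewis adduct of a borane and a carbonyl compound.

Read the drawing as a chemist would, starting on the left. C1 is the carbonyl carbon of an aldehyde, O4 is its oxygen, and a methylene joins C1 to a difluoromethyl group. B3 sits on O4 and carries three hydrogens, one of them named H3. The drawing puts a formal plus on O4 and a formal minus on B3. On the right, the former H3 stands on C1, and O4 links C1 to B3 through single bonds, with no formal charges left. So the B3-H3 bond breaks, the H3-C1 bond forms, and C1-O4 drops to a single bond.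

From these structures the forecaster reasoned that boron on the oxygen would leave C1 strongly positive. It expected the difluoromethyl group to drain electron density from the chain and make C1 still more welcoming to the hydride. It expected that pull to make the barrier lower than for a plain alkyl aldehyde. The forecaster judged that the step would be strongly exothermic, because weaker bonds would be traded for a strong carbon-hydrogen bond and a strong oxygen-boron bond. It reasoned that the coordination of boron to oxygen would already hold the hydride close to C1. The forecaster concluded that the transition state should be early and look like the reactant. The bond from B3 to H3 should be only modestly stretched, and the new bond from H3 to C1 should still be long. The forecaster concluded with one figure for the barrier and one length for each of these two bonds.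

Now the calculation. What follows is electronic energy at ωB97M-V/def2-TZVP on geometries from B3LYP-D3(BJ)/def2-SVP in the gas phase wherever nothing else is named, with each barrier counted from the reactant at its lowest located minimum. How high is the climb to the saddle point? The calculation gives a 13.0 kcal/mol barrier in electronic energy above the reactant at its lowest located minimum at ωB97M-V/def2-TZVP//B3LYP-D3(BJ)/def2-SVP in the gas phase. The blind forecast of 7.0 kcal/mol for the barrier in electronic energy above the reactant at its lowest located minimum at ωB97M-V/def2-TZVP//B3LYP-D3(BJ)/def2-SVP in the gas phase was 6.0 kcal/mol too low. The whole step comes with a reaction energy of -42.1 kcal/mol in electronic energy between the separate, relaxed molecules of the two sides at ωB97M-V/def2-TZVP//B3LYP-D3(BJ)/def2-SVP in the gas phase. The path has a single stage.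

Next, the two bonds that carry H3. On the boron side, the path opens with a B3-H3 distance of 1.22 Å at the reactant end of the path. The saddle point shows a B3-H3 distance of 1.24 Å at the transition state. The forecast of 1.32 Å for B3-H3 was 0.08 Å too long, which counts as a hit. On the carbon side, the same structure has an H3-C1 distance of 2.13 Å. The forecast of 1.50 Å for H3-C1 was 0.63 Å too short. The path closes with an H3-C1 distance of 1.10 Å at the product end of the path.

What moves at the saddle point? The optimised structure has a single imaginary frequency of 250i cm-1. In that motion, H3-C1 makes up 99% of the stretching of the two forming and breaking bonds in the imaginary mode, and B3-H3 makes up 1% of the stretching of the two forming and breaking bonds in the imaginary mode.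

Now the bonding itself. Charges are IAO charges and bond orders are Wiberg bond orders in the IAO basis, at B3LYP-D3(BJ)/def2-SVP. The saddle point has a bond order of 0.89 for B3-H3 at the transition state and a bond order of 0.05 for H3-C1. The two bonds to O4 show a bond order of 1.57 for C1-O4 and a bond order of 0.52 for B3-O4.

How far has the change gone? H3-C1 has made 2% of its change in bond order, and B3-H3 has made 7% of its change in bond order. The two forming and breaking bonds have made 5% of their change in bond order on average. At the transition state, B3-H3 and H3-C1 are about equally far along. The blind forecast that the transition state would be early holds: the saddle point is early.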